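The reactant `COc1ccc([N:4]2[CH2:7][C:2](C)(C)[C:3]2=O)cc1` carries a phenyl group with a methoxy substituent on its ring nitrogen, two methyl groups on one ring carbon and a carbonyl oxygen on another. The ring of this molecule is four-membered. In the labels of the drawing, N4 holds the aryl group and is bonded to C3 and C7. C3 is the carbonyl carbon and lies between N4 and C2. C2 holds both methyl groups, and C7 is the methylene carbon between C2 and N4.

The step as drawn is `COc1ccc([N:4]2[CH2:7][C:2](C)(C)[C:3]2=O)cc1>>COc1ccc([N:4]=[C:3]=O)cc1.C[C:2](C)=[CH2:7]`. As drawn, from left to right, this step is a [2+2] cycloreversion of a beta-lactam to an alkene and an isocyanate.

Two bonds break, C2-C3 and C7-N4. C2-C7 rises to a double bond, and N4-C3 rises to a double bond. C2 and C7 leave with the two methyl groups as `C=C(C)C`, while N4 and C3 leave with the aryl group and the oxygen as `COc1ccc(N=C=O)cc1`.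

Do the two breaking bonds change in a single movement, and which of them moves first? Along the path the bonds change in one stage, and along the path C7-N4 changes before C2-C3. What does the ring look like on the way? The ring bonds begin with C2-C3 measuring 1.55 Å at the reactant end of the path and C7-N4 measuring 1.46 Å. The optimised path then reaches C2-C3 at 1.72 Å and C7-N4 at 2.35 Å at the transition state.

The charges are IAO charges and the bond orders are of Wiberg's kind, in the IAO basis, at B3LYP-D3(BJ)/def2-SVP. How far has each bond come at the saddle point? The bond order of C7-N4 at the transition state, 0.23, is smaller than that of C2-C3, 0.62. C7-N4 has made 77% of its change in bond order at the transition state, while C2-C3 has made 31% of its change in bond order. The other two ring bonds carry a bond order of 1.22 for C2-C7 and a bond order of 1.35 for N4-C3. The calculation gives a synchronicity of 0.58 at the transition state. The transition state is central.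

Does charge collect at one end of the breaking bond C7-N4? The nitrogen end has a charge of -0.16 e on N4 at the reactant end of the path and then a charge of -0.38 e on N4 at the transition state. The carbon end has a charge of -0.14 e on C7 at the reactant end of the path and then a charge of -0.13 e on C7 at the transition state.

How high is the climb to this saddle point, and where does the step end? The level is ωB97M-V/def2-TZVP//B3LYP-D3(BJ)/def2-SVP in the gas phase, the energies are given in electronic energy and a barrier is counted from the reactant at its lowest located minimum, unless something else is named. The climb comes out as a barrier of 59.5 kcal/mol in electronic energy above the reactant at its lowest located minimum at ωB97M-V/def2-TZVP//B3LYP-D3(BJ)/def2-SVP in the gas phase. The step ends with an 18.5 kcal/mol reaction energy in electronic energy between the separate, relaxed molecules of the two sides at ωB97M-V/def2-TZVP//B3LYP-D3(BJ)/def2-SVP in the gas phase.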